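Notes on this one, starting from the drawing: `CC(C)(C)C[CH:8]=[O+:7][BH-:1](C)C>>CC(C)(C)C[CH2:8][O:7][B:1](C)C`. On the carbon side, C8 carries one unnamed hydrogen and a methylene group, and that methylene group is attached to a tert-butyl group, which makes the chain a neopentyl unit ending at C8. C8 has a double bond to O7, and O7 carries a formal plus charge. On the other side of O7 sits B1, with a formal minus charge and four neighbours: O7, two methyl groups and H1. Cut between O7 and B1, the two halves are an aldehyde and dimethylborane.

The step drawn here, read from left to right, is a hydride shift from boron to carbon in the Lewis adduct of a borane and a carbonyl compound.

Four atoms take part: B1, H1, C8 and O7. H1 sits on B1 in the reactant, and the new H1-C8 bond joins it to the carbon that carries the double bond to O7. The B1-H1 bond breaks in the same step. C8-O7 drops to a single bond. B1 and O7 are joined on both sides of the arrow, drawn with a single line each time. The drawing leaves the tert-butyl group, the methylene group and the two methyl groups on B1 as they are. H1 stays within the one molecule, and reactant and product are each a single neutral molecule, the plus on O7 and the minus on B1 cancelling in the reactant.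

New in the product: C8 bears two hydrogens, the former H1 and the unlabelled one, beside the methylene group and O7. O7 has two single bonds and no formal charge. B1 has no formal charge and three neighbours, O7 and its two methyl groups.

Barriers from the reactant at its lowest located minimum, in electronic energy, in the gas phase, on geometries optimised at B3LYP-D3(BJ)/def2-SVP. From B3LYP-D3(BJ)/def2-SVP to B3LYP-D3(BJ)/def2-TZVP this step's barrier goes from 13.0 kcal/mol to 12.8 kcal/mol: by -0.2 kcal/mol. The class's own record, 120 steps computed alike: a median move of -0.8 kcal/mol, eight of ten from -1.4 kcal/mol to -0.3 kcal/mol: this step lies over the upper end of that span. The barrier at B3LYP-D3(BJ)/def2-SVP with the class's median added came within 0.6 kcal/mol of the barrier at B3LYP-D3(BJ)/def2-TZVP in eight of ten or more of these steps: allow for as much on a next step of the class. This step's own sum, 12.2 kcal/mol, misses its barrier at B3LYP-D3(BJ)/def2-TZVP by 0.6 kcal/mol: within the allowance; the allowance is the longer of the span's two sides, so a step beyond the span's nearer end can still lie within the allowance; taken as it is, the barrier at B3LYP-D3(BJ)/def2-SVP misses that at B3LYP-D3(BJ)/def2-TZVP by 0.2 kcal/mol; this step is itself among the 120 steps counted.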